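In the step as drawn, `C[C:12]1=[CH:4][CH2:8][CH2:11][CH:9]=[C:10]1C=O.[CH2:5]=[CH2:1]>>C[c:12]1[cH:4][cH:8][cH:11][cH:9][c:10]1C=O.[CH3:5][CH3:1]`, the two hydrogens that travel, H8 and H11, sit on C8 and C11, which are neighbouring methylene carbons of the ring. Each of these carbons has a ring alkene carbon beside it: C4 stands next to C8, and C9 next to C11. The methyl group is on C12, which is bonded to C4, and the aldehyde group is on C10, which is bonded to C9. The two substituted carbons are joined to each other. The alkene carbons C5 and C1 bear hydrogens alone.

The step drawn here, read from left to right, is a transfer of two hydrogens from a dihydroarene to an alkene, drawn as one step. Partner A is `C[C:12]1=[CH:4][CH2:8][CH2:11][CH:9]=[C:10]1C=O`, which bears H8, C4, C8, C9, C10, C11, C12 and H11, and partner B is `[CH2:5]=[CH2:1]`, which bears C1 and C5. Two bonds must form, H8-C5 and H11-C1, and two must break, H8-C8 and C11-H11. C5-C1 drops to a single bond, and the ring of partner A ends up as a benzene ring.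

Several questions are open. Do the two hydrogens leave partner A one at a time or as a pair? What do the four bonds look like at the transition state, and where does that point lie between the two ends? Which partner gives up charge?

At the reactant end the two breaking bonds have H8-C8 measuring 1.10 Å at the reactant end of the path and C11-H11 measuring 1.11 Å. The optimised saddle point has H8-C5 at 1.50 Å and H11-C1 at 1.44 Å and H8-C8 at 1.27 Å and C11-H11 at 1.32 Å at the transition state. On the matter of timing, along the path C11-H11 and H8-C8 change together, and along the path H11-C1 and H8-C5 change together. Along the path the bonds change in one stage.

For the electronic picture, the charges are IAO charges and the bond orders are of Wiberg's kind, in the IAO basis, at B3LYP-D3(BJ)/def2-SVP. On average the four forming and breaking bonds stand at 40% of their change in bond order at the transition state, and the transition state is early. The four bonds show a synchronicity of 0.95 at the transition state. Between the two alkene carbons of partner B the calculation has a bond order of 1.44 for C5-C1 at the transition state. As for the charge, partner A has given up 0.07 e of charge at the transition state, and partner B has taken up 0.07 e of charge at the transition state.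

How high is the step? For the energies, unless something else is named, barriers are counted from the complex of the two partners and given in electronic energy, in the gas phase, at ωB97M-V/def2-TZVP//B3LYP-D3(BJ)/def2-SVP. The climb comes out in the calculation as a 37.2 kcal/mol barrier above the complex of the two partners, in electronic energy at ωB97M-V/def2-TZVP//B3LYP-D3(BJ)/def2-SVP in the gas phase. What does it cost to bend each partner into shape? Here the electronic distortion energy of partner A at B3LYP-D3(BJ)/def2-SVP in the gas phase, 33.0 kcal/mol, is larger than that of partner B, 9.9 kcal/mol. Where does the step end? The path closes with a reaction energy of -39.6 kcal/mol between the minima at the two ends of the path, in electronic energy at ωB97M-V/def2-TZVP//B3LYP-D3(BJ)/def2-SVP in the gas phase.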